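`CO[C:1]1=[CH:6][C@H:8]2[O:11][C:5](=O)[C@@H:2]1[C:4](Br)=[C:3]2C>>CO[c:1]1[cH:6][cH:8][c:3](C)[c:4](Br)[cH:2]1.O=[C:5]=[O:11]`

`CO[C:1]1=[CH:6][C@H:8]2[O:11][C:5](=O)[C@@H:2]1[C:4](SC)=[C:3]2C>>CO[c:1]1[cH:6][cH:8][c:3](C)[c:4](SC)[cH:2]1.O=[C:5]=[O:11]`

The two reactions drawn here belong to one class: read from left to right, each is a retro-Diels-Alder loss of carbon dioxide from the bicyclic adduct of a 2-pyrone and an alkyne.

The two structures differ at one position: C4 carries a bromine atom in the bromo member and a methylthio group in the methylthio member. Each reactant is a bicyclic lactone built on a six-membered carbon ring of C1, C6, C8, C3, C4 and C2. Its bridgehead atoms C2 and C8 are also linked through the lactone carbon C5 and the ring oxygen O11. C1 bears a methoxy group and is double-bonded to C6; C3 bears a methyl group and is double-bonded to C4. In both members two bonds break, C2-C5 and C8-O11, and none forms. O11-C5 rises to a double bond. C2-C1, C2-C4, C6-C8 and C8-C3 gain double-bond character, and C1-C6 and C4-C3, drawn double in the reactant, end as bonds of a benzene ring. The varied group stands on C4, an atom in neither breaking bond and directly bonded to C2, an end of C2-C5. The products are carbon dioxide, which holds C5 and O11, and the benzene ring with its methoxy group on C1, its methyl group on C3 and the varied group on C4.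

Either member's barrier starts from the reactant at its lowest located minimum; which barrier is the lower is said only for gaps over 1.0 kcal/mol; each structure is the one optimised in the gas phase, with the solvent model added by a single-point calculation; the numbers compared are electronic energies at B3LYP-D3(BJ)/def2-SVP. In the gas phase the calculation gives 13.7 kcal/mol for the bromo member and 12.1 kcal/mol for the methylthio member; between the two lies a gap of 1.6 kcal/mol, the methylthio member being the lower. In a conductor-like polarizable continuum model of toluene the barrier is 12.4 kcal/mol for the bromo member and 11.2 kcal/mol for the methylthio member; the gap is 1.2 kcal/mol, and the lower barrier is the methylthio member's. The barriers move by -1.3 kcal/mol for the bromo member and by -0.9 kcal/mol for the methylthio member between the gas phase and the conductor-like model of toluene; with its sign, as the methylthio member's barrier less the bromo member's, the gap reads -1.6 kcal/mol and then -1.2 kcal/mol: a move of 0.4 kcal/mol. With 329 pairs of 247 reactions of this class counted, 0.5 kcal/mol is the median size of a barrier's move and 0.2 kcal/mol that of a gap's; eight of ten gaps move by 0.4 kcal/mol or less; where the gap is called in the gas phase, in 129 pairs, the order holds in the conductor-like model of toluene in 115, turns in none and is too close to call in 14; the class's count takes in this pair too. Should a further pair of this class come up, carry the gap over from the gas phase to the conductor-like model of toluene unchanged and allow 0.4 kcal/mol, which covers eight cases of ten; a barrier by itself moves by 0.5 kcal/mol in the median, at least twice as far as a gap (0.2 kcal/mol); none of these numbers says how accurate the continuum model is. For this pair the gap's move is 0.4 kcal/mol: within the 0.4 kcal/mol that covers eight cases of ten; the order of the two holds, with the methylthio member the lower in the gas phase as in the conductor-like model of toluene.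

How often such an estimate holds was counted on some computed cases of the class; for further cases it may hold less often.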